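What could the forecaster see? The structures, the bonds that change, the level, the medium, the question. What could it not see? Any number of the calculation. I start from the same place and write the step down: `O=c1o[cH:5][cH:6][cH:2][cH:3]1.CCC[CH:4]=[CH2:9]>>CCC[C@H:4]1[C@H:5]2OC(=O)[C@H:3]([CH:2]=[CH:6]2)[CH2:9]1`

As drawn, from left to right, this step is a Diels-Alder reaction of a 2-pyrone with an alkene.

Partner A is `O=c1[cH:3][cH:2][cH:6][cH:5]o1`, which bears C2, C3, C5 and C6, and partner B is `[CH2:9]=[CH:4]CCC`, which bears C4 and C9.

I read the drawing before anything else. Partner A is a six-membered ring with one oxygen in it and a carbonyl group on it. C3 sits beside the carbonyl carbon. C5 is bonded to the ring oxygen. C6 and C2 lie between those two, so the stretch C5, C6, C2, C3 is the part that reacts. Partner B has a methylene end, C9, joined by its double bond to C4. C4 carries the propyl chain, and that chain stays untouched. Two bonds form: C3-C9 and C5-C4. The new ring runs through C3, C2, C6, C5, C4 and C9. The ring oxygen and the carbonyl carbon stay bonded to each other and end up as a bridge. C9-C4 drops to a single bond. In the product, C2-C6 is drawn double. That much I commit to from the drawing alone.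

Now the forecaster's reasoning. The forecaster reasoned that partner A would be an electron-poor diene. It reasoned that partner B would be an ordinary alkene. The forecaster expected a modest orbital match in both directions. It thought that the ring would have to give up some stabilisation on the climb. The forecaster concluded that both costs would add to the barrier.

On the two new bonds, the forecaster reasoned that C9 would be the more nucleophilic end of the alkene. It mistakenly expected the carbonyl group to activate C3 for that end, when that group in fact makes the far end of the diene, C5, the electrophilic one. It expected the propyl group to stabilise charge developing on C4. The forecaster expected C3-C9 to be the tighter forming bond at the transition state, and it expected C5-C4 to be the looser one. Last, it expected the transition state to be central.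

I go to the calculation now, and I take the height of the climb to begin with. Energies are given in free energy (harmonic, 1 atm) at ωB97M-V/def2-TZVP//B3LYP-D3(BJ)/def2-SVP in the gas phase and a barrier is counted from the complex of the two partners, unless something else is named. With the saddle point and the minima on both sides kept as optimised at B3LYP-D3(BJ)/def2-SVP, the barrier in free energy (harmonic, 1 atm) above the complex of the two partners in the gas phase comes to 27.3 kcal/mol at B3LYP-D3(BJ)/def2-SVP, 31.2 kcal/mol at B3LYP/6-31G(d), 29.4 kcal/mol at B3LYP-D3(BJ)/def2-TZVP, 29.9 kcal/mol at ωB97X-D/def2-SVP and 30.1 kcal/mol at ωB97M-V/def2-TZVP. The blind forecast of 33.0 kcal/mol for the barrier in free energy (harmonic, 1 atm) above the complex of the two partners at ωB97M-V/def2-TZVP//B3LYP-D3(BJ)/def2-SVP in the gas phase came out 2.9 kcal/mol too high.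

I follow the path on to the product. The step closes with a -18.3 kcal/mol reaction energy at ωB97M-V/def2-TZVP//B3LYP-D3(BJ)/def2-SVP in the gas phase, in free energy (harmonic, 1 atm), between the minima at the two ends of the path.

Does the medium move the barrier? The barrier, counted from the separated molecules, moves by 0.2 kcal/mol on the way from the gas phase into the SMD (solvation model based on density) continuum model of toluene, at B3LYP-D3(BJ)/def2-SVP, in electronic energy: the two values count as about the same. The barrier, counted from the separated molecules, moves by 0.0 kcal/mol on the way from the gas phase into the SMD (solvation model based on density) continuum model of acetonitrile, at B3LYP-D3(BJ)/def2-SVP, in electronic energy: the two values count as about the same.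

Next I look at the saddle point itself. I begin at the methylene end of partner B. The optimised structure has C3-C9 measuring 2.24 Å at the transition state. The forecast of 2.15 Å for C3-C9 came out 0.09 Å too short, which counts as a hit. I move to the carbon with the propyl chain, where the structure has C5-C4 measuring 2.18 Å. The forecast of 2.35 Å for C5-C4 came out 0.17 Å too long. The guess that C3-C9 would be the tighter forming bond does not hold: C5-C4 is slightly shorter. The path closes with C3-C9 measuring 1.56 Å at the product end of the path and C5-C4 measuring 1.55 Å.

I turn to the electrons. Charges are IAO charges and bond orders are Wiberg bond orders in the IAO basis, at B3LYP-D3(BJ)/def2-SVP. Which orbital pair stands closest? The gap from the HOMO of partner B to the LUMO of partner A at B3LYP-D3(BJ)/def2-SVP, 5.1 eV, is smaller than the gap from the HOMO of partner A to the LUMO of partner B at B3LYP-D3(BJ)/def2-SVP, 7.1 eV. Which way has charge moved? Partner B has given up 0.06 e of charge at the transition state, and partner A has taken up 0.06 e of charge at the transition state.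

Then how far have the bonds come? The saddle point carries a C3-C9 bond order of 0.37 at the transition state and a C5-C4 bond order of 0.39. Inside the ring I read a C2-C6 bond order of 1.48, a C3-C2 bond order of 1.37 and a C6-C5 bond order of 1.35. In partner B I read a C9-C4 bond order of 1.48.

I put those orders on a scale from one end of the path to the other. C3-C9 has made 38% of its change in bond order. C5-C4 has made 40% of its change in bond order. C5-C4 and C3-C9 are about equally far along at the transition state. The structure has a synchronicity of 0.98 at the transition state. The path runs in one stage. On average the two forming bonds stand at 39% of their change in bond order at the transition state. The blind forecast that the transition state would be central does not hold: the transition state is early.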